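I look at the drawn step: `c1ccc(C#Cc2n[c:4]([Cl:7])nc3n(Cc4ccccc4)cnc32)cc1.C[S-:5]>>[Cl-:7].c1ccccc1Cn1c2c(nc1)c(n[c:4](n2)[S:5]C)C#Cc1ccccc1`. The forecaster reasoned that S5 should attack the chlorine-bearing carbon C4 and that chloride should leave. What happens here is an attack by an anionic nucleophile at a halogen-bearing aromatic carbon.

I read the structures before I go on. The substrate has a six-membered ring fused to a five-membered ring. A benzyl group is bonded to a nitrogen of the five-membered ring. A phenylethynyl group is bonded to a carbon of the six-membered ring. The methanethiolate carries its negative charge on S5. Two bonds change: C4-S5 forms and Cl7-C4 breaks.

Back to the forecaster's reasoning. The forecaster judged C4 strongly electron-poor because both neighbouring ring nitrogens could take up the negative charge. The forecaster expected little or no stable addition intermediate with chloride as the leaving group. It pictured one concerted transition state with both changing bonds substantially developed. The forecaster assumed that the attraction between the anion and the ring would cost some energy to leave. The forecaster argued that sulfur anions should be less driven to add than oxygen anions because their charge is more diffuse. It thought the highly activated ring would offset this. The forecaster concluded with one figure for the barrier. The forecaster reasoned that a central transition state should stretch C4-S5 beyond a normal aryl sulfur bond. The forecaster expected Cl7-C4 to lengthen as well, with chloride departure advanced but incomplete.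

I turn to the calculation. Both geometries and energies were produced by the neural network potential OrbMol v2. One convention covers the energies: counting starts at the two partners' complex, in gas-phase electronic energy.

I take the height of the step. The climb comes out as an 18.3 kcal/mol barrier. The blind forecast of 12.0 kcal/mol for the barrier proved 6.3 kcal/mol too low. Across the whole step I note a -33.4 kcal/mol reaction energy from start to end of the path, where the products stay together as one complex. The barrier counts from one conformer and arrangement of the partners, and a lower one is not ruled out.

Next I want the saddle point. Bond orders (Wiberg) and charges were taken from GFN2-xTB. I start with charge. The methanethiolate has given up electron density at the transition state. The substrate has taken up electron density at the transition state.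

I take the new bond. The product has C4-S5 of length 1.77 Å at the end of the path. The saddle point has C4-S5 measuring 2.46 Å in the transition structure. The guess of 2.15 Å for C4-S5 was 0.31 Å too short. The same picture carries a bond order of 0.36 for C4-S5.

I take the other bond. The saddle point carries a bond order of 0.92 for Cl7-C4. The reactant has Cl7-C4 measuring 1.75 Å at the start of the path. The saddle point has Cl7-C4 at 1.77 Å in the transition state. The guess of 2.02 Å for Cl7-C4 was 0.25 Å too long. The potential approximates ωB97M-V with def2-TZVPD. One shift fitted to DFT on related steps lowered the energy of the saddle point by three tenths of a kcal/mol.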